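`FC(F)(F)[C:9]#[N+:8][O-:1].C/[CH:7]=[N:2]/c1ccccc1>>C[C@@H:7]1[O:1][N:8]=[C:9](C(F)(F)F)[N:2]1c1ccccc1`

`C[C:9]#[N+:8][O-:1].C/[CH:7]=[N:2]/c1ccccc1>>C[C:9]1=[N:8][O:1][C@H:7](C)[N:2]1c1ccccc1`

The pair shown is made of two reactions of a single class: each time, from left to right as drawn, a 1,3-dipolar cycloaddition of a nitrile oxide to an imine.

Note to self: the trifluoromethyl member and the methyl member start from one and the same imine. Its C7 carries a methyl group and a hydrogen and is double-bonded to N2, and N2 carries a phenyl ring. The other molecule on each left-hand side is the nitrile oxide, an open chain of O1, N8 and C9, with a triple bond between C9 and N8, a formal positive charge on N8 and a formal negative charge on O1.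

Each right-hand side is a single molecule: a ring of five atoms, running C7, O1, N8, C9, N2 and back to C7, with no formal charges. Two bonds are new in both members: C9-N2 and O1-C7. C9-N8 is triple on the left and double on the right. N2-C7 drops to a single bond. As drawn, no connection between atoms is gone on the right. C7 is a stereocentre on the right-hand side.

The one group that changes is the substituent on C9: trifluoromethyl in the trifluoromethyl member, methyl in the methyl member. On the left it is bonded to the carbon end of the nitrile oxide. On the right it is bonded to the ring carbon between N8 and N2. Either way it sits directly on an atom whose bonds change. O1 and C7 lie further off from it.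

For both members the reaction energy is taken between the separate, relaxed molecules of the two sides, right-hand side less left-hand side; the four reaction energies are electronic energies, computed for the gas phase; reactants and products keep the structures optimised at B3LYP-D3(BJ)/def2-SVP, at whichever level their energy is computed; a difference of 1.0 kcal/mol or less is too close to call; above that, the lower reaction energy is the more negative or less positive one.

At B3LYP/def2-SVP, -35.3 kcal/mol is computed as the reaction energy of the trifluoromethyl member, -31.8 kcal/mol as that of the methyl member: a difference of 3.5 kcal/mol, and the trifluoromethyl member lies lower.

The trifluoromethyl member's reaction energy at B3LYP-D3(BJ)/def2-SVP amounts to -43.3 kcal/mol, the methyl member's to -39.7 kcal/mol; the difference comes to 3.6 kcal/mol, and the lower value belongs to the trifluoromethyl member.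

The difference, the methyl member's reaction energy less the trifluoromethyl member's, is what a formal exchange would cost or give: the methyl member's reaction forwards together with the trifluoromethyl member's backwards.

From B3LYP/def2-SVP to B3LYP-D3(BJ)/def2-SVP, -8.0 kcal/mol is the shift of the trifluoromethyl member's reaction energy and -7.9 kcal/mol that of the methyl member's; with its sign, the difference is +3.5 kcal/mol before and +3.6 kcal/mol after the change, 0.1 kcal/mol apart.

For 81 counted pairs from 67 reactions of the class, the median sizes are 7.3 kcal/mol for the shift of a reaction energy and 1.4 kcal/mol for the change of a difference; in eight pairs out of ten the change stays at 2.0 kcal/mol or less; 59 pairs can be ranked at B3LYP/def2-SVP, and at B3LYP-D3(BJ)/def2-SVP the ranking is unchanged in 54, reversed in none and lost, as too close, in 5; this pair is one of the pairs counted for the class.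

On a further pair from this class, the difference at B3LYP-D3(BJ)/def2-SVP can be put equal to the one at B3LYP/def2-SVP, a rule that is off by 2.0 kcal/mol or less eight times out of ten; of the 59 ranked pairs the ranking survives in 54; for a single reaction energy the median shift is 7.3 kcal/mol: at least twice a difference's 1.4 kcal/mol; what is measured is the change of level, not the error of either level.

This pair: a change of 0.1 kcal/mol in the difference, within the 2.0 kcal/mol that covers eight pairs in ten; the trifluoromethyl member stays the lower member, at B3LYP/def2-SVP and at B3LYP-D3(BJ)/def2-SVP.

How often such an estimate holds was counted on some computed cases of the class; for further cases it may hold less often.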